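`Fc1ccc([C@H:1]2[CH:5]=[CH:8][S:2]2)cc1>>Fc1ccc(/[CH:1]=[CH:5]/[CH:8]=[S:2])cc1`

`c1coc([C@@H:1]2[CH:5]=[CH:8][S:2]2)n1>>c1coc(/[CH:1]=[CH:5]/[CH:8]=[S:2])n1`

As drawn, from left to right, either reaction is a four-electron ring opening of a 2H-thiete.

A single group is changed between the two structures, the one on C1: the 4-fluorophenyl member carries a benzene ring with fluorine at the ring position opposite its link to C1, and the oxazol-2-yl member carries a five-membered oxazole ring, joined to C1 through the carbon that lies between its oxygen and its nitrogen. The rest of the two starting molecules is the same. Each is a four-membered ring of three carbons and one sulfur, made up of C1, C5, C8 and S2. C1 bears one hydrogen and the group and is bonded to C5 and S2. C5 and C8 share the ring's double bond, and C8 is bonded to S2. In both members S2-C1 breaks, and no new bond forms between any two atoms. C5-C1 rises to a double bond, C8-C5 drops to a single bond, and S2-C8 rises to a double bond. The changed group stands directly on C1, an atom of the bond that breaks. Each product is an open chain: the group on C1, a carbon-carbon double bond from C1 to C5, then C8 with a double bond to sulfur at the end of the chain.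

All barriers here are electronic energies from one level, B3LYP-D3(BJ)/def2-SVP; both members' barriers are counted from the reactant at its lowest located minimum; a gap is called only where it is larger than 1.0 kcal/mol; the energies in both media rest on the geometries optimised in the gas phase. The 4-fluorophenyl member comes to a barrier of 14.0 kcal/mol in the gas phase, the oxazol-2-yl member to one of 15.3 kcal/mol: the 4-fluorophenyl member has the lower barrier, by 1.3 kcal/mol. The barriers in a conductor-like polarizable continuum model of toluene are 13.1 kcal/mol for the 4-fluorophenyl member and 14.8 kcal/mol for the oxazol-2-yl member: the two lie 1.7 kcal/mol apart, and the 4-fluorophenyl member has the lower barrier. With the change of medium the 4-fluorophenyl member's barrier moves by -0.9 kcal/mol and the oxazol-2-yl member's by -0.5 kcal/mol; the gap between the two, counted as the oxazol-2-yl member's barrier less the 4-fluorophenyl member's, changes from +1.3 kcal/mol to +1.7 kcal/mol, by 0.4 kcal/mol. Across 114 counted pairs of 91 reactions in this class, the same change of medium moves a barrier by 0.6 kcal/mol in the median and a pair's gap by 0.2 kcal/mol, sizes without sign; eight of ten gaps move by 0.5 kcal/mol or less; where the gap is called in the gas phase, in 72 pairs, the order holds in the conductor-like model of toluene in 69, turns in none and is too close to call in 3; the count takes in this pair too. Should a further pair of this class come up, the gap in the conductor-like model of toluene is usually found within 0.5 kcal/mol of the gap in the gas phase; a barrier by itself moves by 0.6 kcal/mol in the median, at least twice as far as a gap (0.2 kcal/mol); these numbers leave aside how near the continuum model comes to the truth. With 0.4 kcal/mol, the move of this pair's gap lies within the allowance of 0.5 kcal/mol; the pair's order holds: the 4-fluorophenyl member has the lower barrier in the gas phase and in the conductor-like model of toluene.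

How often such an estimate holds was counted on some computed cases of the class; for further cases it may hold less often.

With the geometries unchanged, a better level, ωB97M-V/def2-TZVP, gives gas-phase barriers of 21.6 kcal/mol for the 4-fluorophenyl member and 24.1 kcal/mol for the oxazol-2-yl member.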